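Here is the step as drawn: `C1C[N+:7]([O-:4])=[CH:6]C1.FC[C:3]#[CH:5]>>FC[C:3]1=[CH:5][O:4][N:7]2CCC[C@H:6]21`. The step drawn here, read from left to right, is a 1,3-dipolar cycloaddition of a nitrone to an alkyne. Two bonds have to be made, C6-C3 and O4-C5. Nothing has to be broken outright: C6-N7 drops to a single bond, and C3-C5 goes from a triple to a double bond. The nitrone `[O-:4][N+:7]1=[CH:6]CCC1` is a five-membered ring of N7, C6 and three methylene carbons. N7 carries O4, with a formal plus charge on N7 and a formal minus charge on O4, and C6 carries one hydrogen. The alkyne `[CH:5]#[C:3]CF` has its terminal carbon at C5, which carries one hydrogen, and C3 carries a fluoromethyl group. The product `FC[C:3]1=[CH:5][O:4][N:7]2CCC[C@@H:6]12` has no formal charges as drawn. Its new five-membered ring of C3, C5, O4, N7 and C6 shares C6-N7 with the old ring. N7 is now bonded to O4, C6 and a ring methylene. C6 carries one hydrogen, a ring methylene, N7 and C3, and it is a stereocentre drawn with one configuration.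

A solvent model enters by single points alone, on the geometries optimised in the gas phase; a barrier is counted from the separated molecules; every barrier here is an electronic energy at B3LYP-D3(BJ)/def2-SVP. For this step a barrier of 4.6 kcal/mol in the gas phase stands beside one of 9.8 kcal/mol in a conductor-like polarizable continuum model of acetonitrile, and the shift is +5.2 kcal/mol. Taking the 473 counted steps of the class together, eight of ten shifts lie from +2.3 kcal/mol to +5.1 kcal/mol, around a median of +3.8 kcal/mol; this step belongs to those counted and lies above that span. For a further step that belongs to this class, the class's rule gives that step's barrier in the conductor-like model of acetonitrile as the one in the gas phase plus 3.8 kcal/mol; the margin that goes with the estimate is 1.5 kcal/mol (so far does the span reach from its median); the margin is on the shift alone, not on how true the continuum model is. For the step at hand, 4.6 kcal/mol plus 3.8 kcal/mol gives 8.4 kcal/mol; the calculation in the conductor-like model of acetonitrile gives 9.8 kcal/mol, a distance of 1.4 kcal/mol, inside the margin; the barrier in the gas phase, left as it is, lies 5.2 kcal/mol from the value computed in the conductor-like model of acetonitrile; a step past the span's end nearer the median may still be inside the margin, which goes by the longer side.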